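Start with the drawing, and read the step from it with me: `C[C:8](=O)[O:1][C:3](=O)[NH2:9]>>C[C:8](=O)[NH2:9].O=[C:3]=[O:1]`. What sits on the reacting atoms? C8 bears a methyl group and a doubly bonded oxygen; C3 bears a doubly bonded oxygen of its own and N9, the nitrogen of an amino group; O1 bridges C8 and C3. In this step a carbon-nitrogen bond forms, a carbon-nitrogen bond breaks, a carbon-oxygen bond breaks and a carbon-oxygen single bond becomes a double bond; the steps of its class, steps that start from one molecule, taken from two public data sets and computed anew, all share this pattern of bonds between the same elements. Membership goes by the changing bonds and by which of them share an atom, not by what else the molecule bears; the largest member has 10 non-hydrogen atoms. What is the reactant, then? You are looking at one molecule with an acetyl group and a carbamoyl group on the same oxygen, a mixed anhydride. Which bonds change? Four of them. C3-N9 breaks and C8-N9 forms, which moves the amino group from one carbonyl carbon to the other. C8-O1 breaks, and C3-O1 rises to a double bond. How are the reacting atoms arranged at the saddle point? C8, O1, C3 and N9 form a ring of four atoms there. What do you have at the product end? Two molecules: acetamide, where C8 now bears the amino group, and carbon dioxide, where C3 bears two doubly bonded oxygens, O1 among them. Geometries from B3LYP-D3(BJ)/def2-SVP; on them electronic energies in the gas phase, barriers from the minimum at the reactant end of the path. Between B3LYP-D3(BJ)/def2-SVP and ωB97M-V/def2-TZVP this step's barrier moves by -0.5 kcal/mol: from 39.0 kcal/mol to 38.5 kcal/mol. Over 128 steps of the class, computed alike, that change has a median of +1.0 kcal/mol; its middle eight tenths run from -1.4 kcal/mol to +4.9 kcal/mol: this step lies inside that span. A median move of +1.0 kcal/mol is less than the scatter around it: the allowance counts for more than the median; take the barrier at B3LYP-D3(BJ)/def2-SVP of a next step computed alike and add the median of its class; the barrier at ωB97M-V/def2-TZVP should lie within 3.9 kcal/mol of that: eight of ten or more of the counted steps lay inside. This step's own barriers, 39.0 kcal/mol at B3LYP-D3(BJ)/def2-SVP and 38.5 kcal/mol at ωB97M-V/def2-TZVP, differ by 0.5 kcal/mol; with the median added the sum reads 40.0 kcal/mol and misses by 1.5 kcal/mol: within the allowance; on this step the median added makes the miss larger, not smaller. This step belongs to the 128 steps counted.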